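How does the ketene `O=[C:3]=[CH:5]F` add to the aldehyde `CCOC[CH:2]=[O:1]` to give the lactone `CCOC[C@H]1OC(=O)[C@H]1F`, how high is the barrier, and where on the path does the transition state lie?

The reacting carbon C5 carries a fluorine atom and a hydrogen atom and is double-bonded to C3, and C3 carries the ketene oxygen. In the other molecule, the aldehyde carbon C2 carries a hydrogen atom and the ethoxymethyl group and is double-bonded to O1. The ether oxygen of that group sits on the methylene carbon next to C2. Two new bonds are needed: C5-C2 forms and C3-O1 forms. C5-C3 drops to a single bond, and C2-O1 drops to a single bond. The product holds a four-membered ring of three carbons and one oxygen.

The forecaster reasoned that two cumulated double bonds and the fluorine on C5 should make C3 strongly electrophilic. It expected O1 to be the most nucleophilic site of its partner. It reasoned that O1 should donate into C3 and that C5 would swing round to meet C2 only once that contact had advanced. The forecaster pictured C3-O1 changing before C5-C2. The forecaster concluded that the path would run in two stages through one transition state. The forecaster thought that the ethoxymethyl group should help the positive character developing at C2 and that the fluorine should help the negative character developing at C5. It argued that both effects should lower the cost of the step. It reasoned that bending the ketene and pyramidalising the aldehyde carbon would still demand energy. The forecaster expected the transition state to be central, with the first bond partly made and the second barely begun.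

Now to the path itself. What follows is electronic energy at B3LYP-D3(BJ)/def2-SVP in the gas phase wherever nothing else is named, with each barrier counted from the complex of the two partners. By bond order is meant the Wiberg bond order in the IAO basis, by charge the IAO charge.

The two contacts to watch along the path are C5-C2 and C3-O1. 25% into the stretch of the path in which the bonds change, the electronic energy at B3LYP-D3(BJ)/def2-SVP in the gas phase stands at 13.8 kcal/mol above the complex of the two partners; C5-C2 is 2.37 Å long (bond order 0.22), C3-O1 is 1.88 Å long (0.35).

How high is the top of the climb? The calculation gives a barrier in electronic energy above the complex of the two partners at B3LYP-D3(BJ)/def2-SVP in the gas phase that comes to 13.9 kcal/mol. Beside it stands a barrier in electronic energy above the complex of the two partners at ωB97M-V/def2-TZVP//B3LYP-D3(BJ)/def2-SVP in the gas phase that comes to 16.0 kcal/mol. The blind forecast of 27.0 kcal/mol for the barrier in electronic energy above the complex of the two partners at B3LYP-D3(BJ)/def2-SVP in the gas phase lies 13.1 kcal/mol over the calculated value.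

Where does the transition state lie? The transition state lies at 25% of the stretch of the path in which the bonds change. As for its position, the blind forecast that the transition state would be central does not hold: judged by how far the bond changes have come, the transition state is early.

Next to look at are the same two contacts, at a point past the transition state. 74% into the stretch of the path in which the bonds change, the electronic energy at B3LYP-D3(BJ)/def2-SVP in the gas phase stands at 14.2 kcal/mol below the complex of the two partners; C5-C2 is 1.71 Å long (bond order 0.86), C3-O1 is 1.40 Å long (0.93).

Do the two new bonds change together or one after the other? C3-O1 is half changed at 33% of the stretch of the path in which the bonds change, and C5-C2 is half changed at 40% of that stretch. On the sequence, the blind forecast that C3-O1 would change before C5-C2 along the path has the numbers leaning in its favour: they put C3-O1 ahead, though not by enough on every measure for a firm call. Regarding the shape of the path, the forecast that the path would run in two stages does not hold: the path runs in one stage.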